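`CN1[CH2:6][CH:9]=[C:3](O[Si](C)(C)C)[CH2:7]1`

One group separates the two structures: the carbon C3 carries a trimethylsiloxy group in `CN1[CH2:6][CH:9]=[C:3](O[Si](C)(C)C)[CH2:7]1` and a hydrogen in `CN1[CH2:6][CH:9]=[CH:3][CH2:7]1`. Each is a five-membered ring with a methyl group on nitrogen, and everything else is identical. In both reactions H6 leaves C6, H7 leaves C7, and the two hydrogens depart as `[H][H]`: two bonds break and one forms.

Where does the change sit? C3 holds neither of the bonds that break, and the new bond is between the two hydrogens. C3 is bonded directly to C7, the carbon that gives up H7, while C9 stands between C3 and C6. That leaves three things to establish. Does the group alter the barrier at all? Does C7-H7, next to the group, keep pace with the remote H6-C6? And where does the step end in each member?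

The barrier needs a convention before it needs a number: the level is ωB97M-V/def2-TZVP//B3LYP-D3(BJ)/def2-SVP in the gas phase and the energies are given in electronic energy, unless something else is named; a barrier is counted from the reactant at its lowest located minimum. In the calculation, going from the hydrogen member to the trimethylsiloxy member raises the barrier in electronic energy above the reactant at its lowest located minimum at ωB97M-V/def2-TZVP//B3LYP-D3(BJ)/def2-SVP in the gas phase by 2.6 kcal/mol, from 47.4 kcal/mol to 50.0 kcal/mol.

A barrier is a single figure, and the atoms at the transition state still have to be inspected. One definition is needed for that: by bond order is meant the Wiberg bond order in the IAO basis, at B3LYP-D3(BJ)/def2-SVP.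

Start at the neighbour of C3 and set C7-H7 against H6-C6 in the substituted member. In the optimised structure, H6-C6 at the transition state of the trimethylsiloxy member, 1.51 Å, and C7-H7, 1.51 Å, are about the same, and C7-H7 and H6-C6 are about equally far along at the transition state of the trimethylsiloxy member. The hydrogen member needs the same test: H6-C6 at the transition state of the hydrogen member, 1.50 Å, and C7-H7, 1.50 Å, are about the same, and at the transition state of the hydrogen member, C7-H7 and H6-C6 are about equally far along.

Now H6-H7, the one bond that forms, and the two members side by side. The two members are about the same in the H6-H7 distance, the H6-C6 distance, the C7-H7 distance, the mean share of their change in bond order that the three forming and breaking bonds have made and the synchronicity, all at the transition state. Where on the path does the saddle point stand? The transition state is central in both members.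

What about the end of the step, with both hydrogens gone and the ring complete? The reaction energy in electronic energy between the separate, relaxed molecules of the two sides at ωB97M-V/def2-TZVP//B3LYP-D3(BJ)/def2-SVP in the gas phase for the hydrogen member, 5.3 kcal/mol, is lower than that for the trimethylsiloxy member, 11.2 kcal/mol.

One question remains: what do the geometry calculations give for the two barriers on their own? The barrier in electronic energy above the reactant at its lowest located minimum at B3LYP-D3(BJ)/def2-SVP in the gas phase for the trimethylsiloxy member, 47.5 kcal/mol, is higher than that for the hydrogen member, 45.2 kcal/mol.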